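`CC(C)(C)[CH:7]=[C:5]=O.CC(C)[CH:3]=[O:2]>>CC(C)[C@H:3]1[C@H:7](C(C)(C)C)[C:5](=O)[O:2]1`

`O=[C:5]=[CH:7]F.CC(C)[CH:3]=[O:2]>>CC(C)[C@H:3]1[C@H:7](F)[C:5](=O)[O:2]1`

Each of the two reactions drawn here, read from left to right, is a [2+2] cycloaddition of a ketene with a carbonyl compound to a beta-lactone.

The single change between the two structures lies on the ketene: C7 carries a tert-butyl group in the tert-butyl member and a fluorine atom in the fluoro member. In both ketenes C7 also bears one hydrogen and is doubly bonded to C5, which is doubly bonded to an unlabelled oxygen. The partner is the same aldehyde in both members: C3 bears one hydrogen and an isopropyl group and is doubly bonded to O2. In both members two bonds form: C7-C3 forms between the substituted ketene carbon and the aldehyde carbon, and C5-O2 forms between the central ketene carbon and the aldehyde oxygen. C7-C5 drops to a single bond and C3-O2 drops to a single bond; no bond breaks as drawn. The changed group sits directly on C7, an atom that gains a bond, and next to C5, which also gains one. Each product contains a four-membered ring. That ring runs through C3, C7, C5 and O2, with C5 keeping its double bond to the unlabelled oxygen. In the products C3 bears the isopropyl group, and C7 bears the tert-butyl group or the fluorine atom.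

A barrier means, for both members, the height above the separated molecules; the numbers compared are electronic energies at B3LYP-D3(BJ)/def2-SVP; each structure is the one optimised in the gas phase, with the solvent model added by a single-point calculation; no lower barrier is named where the two lie within 1.0 kcal/mol. In the gas phase the calculation gives 18.8 kcal/mol for the tert-butyl member and 8.0 kcal/mol for the fluoro member; the fluoro member's is the lower by 10.8 kcal/mol. In a conductor-like polarizable continuum model of toluene one finds a barrier of 19.1 kcal/mol for the tert-butyl member and of 7.9 kcal/mol for the fluoro member; the gap is 11.2 kcal/mol, and the lower barrier is the fluoro member's. The change from the gas phase to the conductor-like model of toluene moves the tert-butyl member's barrier by +0.3 kcal/mol and the fluoro member's by -0.1 kcal/mol; taken as the fluoro member's barrier less the tert-butyl member's, the gap is -10.8 kcal/mol in the gas phase and -11.2 kcal/mol in the conductor-like model of toluene, a move of 0.4 kcal/mol. Taking the counted pairs of the class together, 458 pairs of 356 reactions, a barrier's move has a median size of 0.5 kcal/mol, a gap's move one of 0.3 kcal/mol, and eight of ten gaps move by no more than 0.7 kcal/mol; where the gap is called in the gas phase, in 335 pairs, the order holds in the conductor-like model of toluene in 318, turns in none and is too close to call in 17; this pair is among those counted. As for a further pair of this class, the estimate of the gap in the conductor-like model of toluene is the gap in the gas phase, to within 0.7 kcal/mol in eight cases of ten; a single barrier moves further, though by less than twice as much: 0.5 kcal/mol in the median against 0.3 kcal/mol; none of these numbers says how accurate the continuum model is. This pair's own move of the gap, 0.4 kcal/mol, lies within the 0.7 kcal/mol that covers eight cases of ten; the fluoro member has the lower barrier in the gas phase and in the conductor-like model of toluene alike: the order holds.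

How often such an estimate holds was counted on some computed cases of the class; for further cases it may hold less often.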